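I read the drawing first: `Cl[c:1]1o[cH:2][cH:6][cH:3]1.O=C[C:9](Cl)=[CH2:8]>>O=C[C@@:9]1(Cl)[C@:1]2(Cl)O[C@@H:2]([CH:6]=[CH:3]2)[CH2:8]1`. C1 carries a chlorine and sits next to the ring oxygen. C2 is the other carbon bonded to that oxygen, and it carries a hydrogen. C9 carries a chlorine and the aldehyde group. C8 is the methylene end of the alkene. I commit to the bond changes now. C1-C9 and C2-C8 form. C1-C3, C6-C2 and C9-C8 each drop to a single bond. C3-C6 rises to a double bond. The ring oxygen ends up bridging C1 and C2.

The step drawn here, read from left to right, is a Diels-Alder reaction.

From these groups one would expect the aldehyde to make the alkene a readier partner. The chlorine on C9 should add a little more pull. The forecaster reasoned that the chlorine on C1 would do little for the furan. It thought the furan would be a reluctant partner. A bond between the two substituted carbons C1 and C9 should be a costly contact. The forecaster concluded that the barrier would stand above that of a simple furan and acrolein addition. For the overall energy, trading two pi bonds for two sigma bonds should release energy. The forecaster argued that the lost stabilization of the furan ring would eat into that gain. It thought the bridged skeleton with its two adjacent quaternary carbons would do the same. A moderate release was what it expected.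

Now I need numbers, and one convention comes first: barriers are counted from the separated molecules; unless something else is named they are given in electronic energy, in the gas phase, at ωB97M-V/def2-TZVP//B3LYP-D3(BJ)/def2-SVP. The calculation gives a barrier of 16.2 kcal/mol in electronic energy above the separated molecules at ωB97M-V/def2-TZVP//B3LYP-D3(BJ)/def2-SVP in the gas phase. On the height of the climb, the blind forecast of 20.0 kcal/mol for the barrier in electronic energy above the separated molecules at ωB97M-V/def2-TZVP//B3LYP-D3(BJ)/def2-SVP in the gas phase lies 3.8 kcal/mol over the calculated value.

I keep the same saddle point and change what I count. The first change comes next. I write down a barrier of 17.6 kcal/mol in electronic energy with zero-point energy above the separated molecules at ωB97M-V/def2-TZVP//B3LYP-D3(BJ)/def2-SVP in the gas phase. Now enthalpy. That step brings a barrier of 17.0 kcal/mol in enthalpy above the separated molecules at ωB97M-V/def2-TZVP//B3LYP-D3(BJ)/def2-SVP in the gas phase.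

The free energy of activation is the difference in free energy between the saddle point and the state the count starts from. I note a barrier of 30.9 kcal/mol in free energy (harmonic, 1 atm) above the separated molecules at ωB97M-V/def2-TZVP//B3LYP-D3(BJ)/def2-SVP in the gas phase. The treatment of low modes is my next stop. Here I have a barrier of 31.3 kcal/mol in free energy (low modes after Grimme, 1 atm) above the separated molecules at ωB97M-V/def2-TZVP//B3LYP-D3(BJ)/def2-SVP in the gas phase. The standard state is the last switch. One entry is a barrier of 29.0 kcal/mol in free energy (harmonic, 1 M) above the separated molecules at ωB97M-V/def2-TZVP//B3LYP-D3(BJ)/def2-SVP in the gas phase. Its partner is a barrier of 29.4 kcal/mol in free energy (low modes after Grimme, 1 M) above the separated molecules at ωB97M-V/def2-TZVP//B3LYP-D3(BJ)/def2-SVP in the gas phase.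

Now the start of the count. The two partners can also sit together before they react. I read off a barrier of 21.1 kcal/mol in electronic energy above the complex of the two partners at ωB97M-V/def2-TZVP//B3LYP-D3(BJ)/def2-SVP in the gas phase. I want the free energy once more for this start. It comes to a barrier of 23.5 kcal/mol in free energy (low modes after Grimme, 1 atm) above the complex of the two partners at ωB97M-V/def2-TZVP//B3LYP-D3(BJ)/def2-SVP in the gas phase.

Where does the step lead? The calculation ends on a reaction energy in electronic energy between the minima at the two ends of the path at ωB97M-V/def2-TZVP//B3LYP-D3(BJ)/def2-SVP in the gas phase that comes to -9.8 kcal/mol. Beside it stands a reaction energy in electronic energy between the minima at the two ends of the path at B3LYP-D3(BJ)/def2-SVP in the gas phase that comes to -2.7 kcal/mol. I also take a reaction energy in electronic energy between the separate, relaxed molecules of the two sides at ωB97M-V/def2-TZVP//B3LYP-D3(BJ)/def2-SVP in the gas phase that comes to -14.6 kcal/mol. The blind forecast of -14.0 kcal/mol for the reaction energy in electronic energy between the separate, relaxed molecules of the two sides at ωB97M-V/def2-TZVP//B3LYP-D3(BJ)/def2-SVP in the gas phase lies 0.6 kcal/mol over the calculated value and counts as a hit.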